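`CCC[C:9]1([C:8](C)=O)[CH:4]=[CH:1][CH:5]=[CH:2]1>>CCC[C:9]1=[CH:2][CH:5]=[CH:1][C@H:4]1[C:8](C)=O`

`COC(=O)C[C:9]1([C:8](C)=O)[CH:4]=[CH:1][CH:5]=[CH:2]1>>COC(=O)C[C:9]1=[CH:2][CH:5]=[CH:1][C@@H:4]1[C:8](C)=O`

Taken from left to right as drawn, the one reaction is a [1,5]-sigmatropic shift of an acyl group around a cyclopentadiene ring and so is the other.

Both the propyl member and the (methoxycarbonyl)methyl member are built on one frame: a five-membered carbon ring with two ring double bonds and an acetyl group on its one saturated ring carbon. On the left-hand side of each reaction, that saturated carbon is C9. Its four carbon neighbours are the ring atoms C4 and C2, the acetyl carbonyl carbon C8, and the group that varies. The ring atoms in sequence are C9, C4, C1, C5 and C2, with double bonds at C4-C1 and C5-C2. On the right-hand side, the saturated ring carbon is C4, which carries the acetyl group and a hydrogen. In both reactions, the C8-C4 bond forms and the C8-C9 bond breaks. Within the ring, C9-C2 and C1-C5 each rise to a double bond, while C4-C1 and C5-C2 each drop to a single bond. The one group that is changed is the substituent on C9: propyl in the propyl member, (methoxycarbonyl)methyl in the (methoxycarbonyl)methyl member. On both sides it stands directly on C9, an atom whose bonds change. On the left-hand side it shares C9 with the acetyl group, and on the right-hand side it stands next to C4, the acetyl-bearing atom. In the (methoxycarbonyl)methyl member, a methylene carbon separates the ester group from C9.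

A reaction energy is, for both members, the difference between the reactant and the product, each at its lowest located minimum, left-hand side subtracted from right-hand side; the structures of reactants and products were optimised once, at B3LYP-D3(BJ)/def2-SVP, and both levels use them; gas phase and electronic energy are common to the four reaction energies; lower means further towards the negative; at 1.0 kcal/mol or less apart, two reaction energies are too close to call.

For the reaction energy at M06-2X/def2-TZVP the calculation returns -2.9 kcal/mol for the propyl member and -0.7 kcal/mol for the (methoxycarbonyl)methyl member; the propyl member's reaction energy is the lower of the two, by 2.2 kcal/mol.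

At ωB97M-V/def2-TZVP the reaction energy of the propyl member is -2.8 kcal/mol and that of the (methoxycarbonyl)methyl member -0.5 kcal/mol: a difference of 2.3 kcal/mol, and the propyl member lies lower.

Subtracting the propyl member's reaction energy from the (methoxycarbonyl)methyl member's gives the energy of a formal exchange: the (methoxycarbonyl)methyl member's reaction forwards, the propyl member's backwards.

The shifts from M06-2X/def2-TZVP to ωB97M-V/def2-TZVP are +0.1 kcal/mol (the propyl member) and +0.2 kcal/mol (the (methoxycarbonyl)methyl member); the difference between the two changes by 0.1 kcal/mol, from +2.2 kcal/mol to +2.3 kcal/mol.

In this class, where 155 pairs of 129 reactions are counted, this change of level shifts a reaction energy by 0.2 kcal/mol and the difference within a pair by 0.1 kcal/mol, median sizes; in eight pairs out of ten the difference changes by at most 0.3 kcal/mol; 61 pairs can be ranked at M06-2X/def2-TZVP, and at ωB97M-V/def2-TZVP the ranking is unchanged in 58, reversed in none and lost, as too close, in 3; this pair is part of that count.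

For a pair of the class that was not counted, the difference at M06-2X/def2-TZVP is kept as the estimate at ωB97M-V/def2-TZVP, with 0.3 kcal/mol either way covering eight cases out of ten; of the 61 ranked pairs the ranking survives in 58; one reaction energy alone shifts by 0.2 kcal/mol in the median, at least double the 0.1 kcal/mol of a difference; what is measured is the change of level, not the error of either level.

For this pair the rule is off by 0.1 kcal/mol, a miss within the 0.3 kcal/mol that covers eight pairs in ten; the propyl member stays the lower member, at M06-2X/def2-TZVP and at ωB97M-V/def2-TZVP.

How often such an estimate holds was counted on some computed cases of the class; for further cases it may hold less often.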